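The question: for the reaction `Clc1ccccc1[C:9]#[N+:3][S-:4].C[C:6]#[C:1]Br>>C[c:6]1[c:9](-c2ccccc2Cl)[n:3][s:4][c:1]1Br`, which bonds change, how high is the barrier, and how far does that barrier differ from one setting of the calculation to another?

On the nitrile sulfide, C9 carries a benzene ring, and a chlorine atom stands on the ring carbon next to the point of attachment. C9 is joined by a triple bond to N3, which bears a formal positive charge, and N3 is joined to S4, which bears a formal negative charge. The three atoms form an open chain with carbon at one end and sulfur at the other. On the alkyne, C6 carries a methyl group and C1 carries a bromine atom, and a triple bond joins C6 and C1.

The product is `C[c:6]1[c:9](-c2ccccc2Cl)[n:3][s:4][c:1]1Br`, an isothiazole, a five-membered ring of three carbons, one nitrogen and one sulfur. Every atom of the two partners is in it, the chlorine and the bromine included. Reading the two sides against each other fixes the connections: C9-C6 forms and S4-C1 forms. The aryl-bearing carbon is thus bonded to the methyl-bearing carbon, and sulfur is bonded to the bromine-bearing carbon. In the ring, the methyl-bearing C6 stands between C9 and C1, and N3 stands between C9 and S4. S4 has one bond in the reactant and two in the product, and the formal charges on N3 and S4 are gone from the drawn product.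

Energies are electronic, at B3LYP-D3(BJ)/def2-SVP; the barrier is counted from the complex of the two partners; each number in a solvent rests on single points at the gas-phase geometries and is set against the gas phase; 0.5 kcal/mol or less counts as about the same. For this saddle point the calculation arrives at a barrier of 17.4 kcal/mol in the gas phase. In the conductor-like model acetonitrile raises the barrier by 1.1 kcal/mol and toluene raises it by 0.5 kcal/mol: the second counts as about the same as in the gas phase. In SMD acetonitrile raises the barrier by 0.9 kcal/mol and toluene raises it by 0.7 kcal/mol. The conductor-like model and SMD lie within 0.5 kcal/mol of each other in the barrier, for each solvent. By charge is meant the IAO charge. The labelled atoms are, as drawn, the aryl-bearing C9, the chain atoms N3 and S4, and the alkyne carbons C6 and C1; C9-C6 and S4-C1 are the new bonds, and C9-N3 and C6-C1 are the triple bonds that become ring bonds. Signs aside, the labelled atoms bear about as much charge at the transition state as at the reactant end of the path. Of every 100 steps computed alike whose labelled atoms bear about as much charge, signs aside, at the transition state, acetonitrile in the conductor-like model lowers the barrier in 48, leaves it about the same in 35 and raises it in 17: this step is one of the 17 with the higher barrier; in SMD acetonitrile raises this step's barrier.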